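What is the barrier of the step `Fc1cccc([C:5](=[O:7])/[CH:6]=[CH:3]\[O:8][SiH3:4])c1>>Fc1cccc(/[C:5]([O:7][SiH3:4])=[CH:6]/[CH:3]=[O:8])c1`, and how does its value depend on the kind of energy, the level and the medium?

In the reactant, C5 carries the fluorinated phenyl ring and the carbonyl oxygen O7. The fluorine stands meta to C5 on that ring. C6 links C5 to C3, and O8 on C3 bears the silyl group.

As drawn, from left to right, this step is a 1,5-shift of a silyl group between the two oxygens of a silyl enol ether of a 1,3-dicarbonyl compound.

Read across the arrow, O7-Si4 forms and O8-Si4 breaks. C5-C6 and C3-O8 each rise to a double bond, while O7-C5 and C6-C3 each drop to a single bond.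

The forecaster pictured the silicon bound to both oxygens at once in a relaxed cyclic transition state. It reasoned that silicon would accept five-coordination well. The unhindered parent silyl group was thought to ease the migration. It also expected the conjugated pi system to keep the electronic reorganization cheap.

For the two ends, the forecaster reasoned that the aryl ketone of the reactant would be the stronger carbonyl, and that the aldehyde of the product would be the weaker one. The forecaster judged that styrene-like conjugation in the product would weigh against this, and it expected the product to lie above the reactant on balance.

Any energy needs a stated setting.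

The setting, unless another is named: electronic energy, ωB97M-V/def2-TZVP//B3LYP-D3(BJ)/def2-SVP, the gas phase, with a barrier measured from the reactant at its lowest located minimum.

The calculation arrives at a barrier of 5.9 kcal/mol at ωB97M-V/def2-TZVP//B3LYP-D3(BJ)/def2-SVP in the gas phase, in electronic energy, above the reactant at its lowest located minimum.

The blind forecast of 20.0 kcal/mol for the barrier in electronic energy above the reactant at its lowest located minimum at ωB97M-V/def2-TZVP//B3LYP-D3(BJ)/def2-SVP in the gas phase came out 14.1 kcal/mol too high.

The kind of energy is the next choice. Zero-point energy is the energy of vibration that remains in a molecule at absolute zero. With that term, the step shows a barrier of 5.7 kcal/mol at ωB97M-V/def2-TZVP//B3LYP-D3(BJ)/def2-SVP in the gas phase, in electronic energy with zero-point energy, above the reactant at its lowest located minimum. Enthalpy comes next, with a barrier of 5.1 kcal/mol at ωB97M-V/def2-TZVP//B3LYP-D3(BJ)/def2-SVP in the gas phase, in enthalpy, above the reactant at its lowest located minimum. Free energy then gives a barrier of 7.1 kcal/mol at ωB97M-V/def2-TZVP//B3LYP-D3(BJ)/def2-SVP in the gas phase, in free energy (harmonic, 1 atm), above the reactant at its lowest located minimum. The treatment of the low modes gives a barrier of 6.5 kcal/mol at ωB97M-V/def2-TZVP//B3LYP-D3(BJ)/def2-SVP in the gas phase, in free energy (low modes after Grimme, 1 atm), above the reactant at its lowest located minimum.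

The level of theory is the second choice. Level after level on the same structures (the saddle point and the minima on both sides, from B3LYP-D3(BJ)/def2-SVP), the barrier in electronic energy above the reactant at its lowest located minimum in the gas phase reads 5.6 kcal/mol at B3LYP-D3(BJ)/def2-SVP, 5.5 kcal/mol at M06-2X/6-31G(d), 4.4 kcal/mol at PBE0-D3(BJ)/def2-SVP, 6.5 kcal/mol at ωB97X-D/def2-TZVP and 5.9 kcal/mol at ωB97M-V/def2-TZVP.

Solvent comes last. Going from the gas phase to the SMD (solvation model based on density) continuum model of acetonitrile at B3LYP-D3(BJ)/def2-SVP, in electronic energy, lowers the barrier, counted from the reactant at its lowest located minimum, by 1.5 kcal/mol.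

What remains is where the step leads. The path shows a reaction energy of 1.4 kcal/mol at ωB97M-V/def2-TZVP//B3LYP-D3(BJ)/def2-SVP in the gas phase, in electronic energy, between the minima at the two ends of the path.

The blind forecast of 2.0 kcal/mol for the reaction energy in electronic energy between the reactant and the product, each at its lowest located minimum at ωB97M-V/def2-TZVP//B3LYP-D3(BJ)/def2-SVP in the gas phase came out 0.6 kcal/mol too high, which counts as a hit.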